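Study notes on this step, structures first. The left partner is `c1ccc([N+:8](=[CH2:5])[O-:7])cc1`. N8 carries the phenyl ring, O7 and the methylene carbon C5, with a formal plus charge on N8 and a formal minus charge on O7. C5 holds two hydrogens and is joined to N8 by the double bond. The right partner is `C/[CH:2]=[CH:1]/C(F)(F)F`. C2 bears the methyl group, C1 bears the trifluoromethyl group, and each of the two holds one hydrogen. The double bond joins C1 and C2, with the methyl and trifluoromethyl groups drawn trans across it. The whole reaction as drawn: `c1ccc([N+:8](=[CH2:5])[O-:7])cc1.C/[CH:2]=[CH:1]/C(F)(F)F>>C[C@H:2]1[O:7][N:8](c2ccccc2)[CH2:5][C@@H:1]1C(F)(F)F`. As drawn, from left to right, this step is a 1,3-dipolar cycloaddition of a nitrone to an alkene.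

Now the product, `C[C@H:2]1[O:7][N:8](c2ccccc2)[CH2:5][C@@H:1]1C(F)(F)F`. O7 is bonded to C2 and C5 is bonded to C1, so a ring closes through C2, O7, N8, C5 and C1. The phenyl ring stays on N8, the methyl group on C2, the trifluoromethyl group on C1. The drawing carries no formal charges, and C1 and C2 are stereocentres there. Two bonds form: C5-C1 and O7-C2. C5-N8 drops to a single bond, and C1-C2 drops to a single bond. N8-O7 is drawn single on both sides. At the transition state the reacting atoms form a ring of five atoms, and its shape is exo. Endo and exo go by the alkene's methyl group here, and not by its trifluoromethyl group.

Things to follow from here: the pairs C5 with C1 and O7 with C2, the place of the transition state, and the height of the barrier. Unless the sentence names something else, read every energy as electronic energy at B3LYP-D3(BJ)/def2-SVP in the gas phase and every barrier as measured from the complex of the two partners. Bond orders are Wiberg bond orders in the IAO basis. The path runs in one stage.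

Watch C5-C1 and O7-C2 along the path: at 2% of the stretch of the path in which the bonds change, the electronic energy at B3LYP-D3(BJ)/def2-SVP in the gas phase is 3.2 kcal/mol above the complex of the two partners, with C5-C1 at 2.76 Å (bond order 0.06), O7-C2 at 2.53 Å (0.07).

Where does the transition state lie? The transition state is reached at 47% of the stretch of the path in which the bonds change. How far have the two forming bonds come there? Early or late is judged here by the bond orders: on average the two forming bonds have come 34% of their way at the transition state (early under 40%, late over 60%), which makes it early; the place on the way, in per cent of the stretch, is a second measure. How high is the barrier? The calculation gives a barrier of 8.9 kcal/mol in electronic energy above the complex of the two partners at B3LYP-D3(BJ)/def2-SVP in the gas phase. Beside it stands a barrier of 12.4 kcal/mol in electronic energy above the complex of the two partners at ωB97M-V/def2-TZVP//B3LYP-D3(BJ)/def2-SVP in the gas phase.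

Look at C5-C1 and O7-C2 again: at 99% of the stretch of the path in which the bonds change, the electronic energy at B3LYP-D3(BJ)/def2-SVP in the gas phase is 21.6 kcal/mol below the complex of the two partners, with C5-C1 at 1.61 Å (bond order 0.93), O7-C2 at 1.55 Å (0.86).

From the point at 99% of that stretch the energy has 8.4 kcal/mol yet to fall to the minimum at the product end of the path. The whole step carries a reaction energy of -30.0 kcal/mol in electronic energy between the minima at the two ends of the path at B3LYP-D3(BJ)/def2-SVP in the gas phase.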